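Which bonds have to be made and broken to get from one side to the other of `C1COC(/[CH:5]=[CH:3]/[CH:1]=[CH:6]/COC[CH:7]=[CH2:2])O1>>C1COC([C@@H:5]2[CH2:2][C@@H:7]3COC[C@@H:6]3[CH:1]=[CH:3]2)O1`? As drawn, from left to right, this step is an intramolecular Diels-Alder reaction.

Two bonds form, C6-C7 and C5-C2. No bond breaks outright. C6-C1, C3-C5 and C7-C2 each drop to a single bond, and C1-C3 rises to a double bond.

What is the molecule on the left? It is an open chain with a five-membered ring at one end, made of two oxygen atoms and three carbon atoms. The ring carbon between the two oxygens holds C5, which opens the diene C5, C3, C1, C6, with both of its double bonds drawn trans. From C6, a methylene group, an ether oxygen and a second methylene group lead to C7, and C7 is double-bonded to the terminal methylene carbon C2.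

What is the molecule on the right? It has three rings. A six-membered carbon ring runs through C5, C2, C7, C6, C1 and C3. The chain between C6 and C7 now closes a five-membered ring with one oxygen atom, and this ring shares C6-C7 with the carbon ring.

What sits at the reacting atoms on that side? C2 is a ring methylene, and C5, C6 and C7 each bear one hydrogen and are drawn with a defined configuration.

One set of geometries, optimised at B3LYP-D3(BJ)/def2-SVP, serves both levels; the comparison is of electronic energies in the gas phase; by reaction energy is meant the difference between the reactant and the product, each at its lowest located minimum. From B3LYP-D3(BJ)/def2-SVP to ωB97M-V/def2-TZVP this step's reaction energy goes from -38.8 kcal/mol to -42.0 kcal/mol; the shift is -3.2 kcal/mol. Within the class, over 360 counted steps, the median shift is -3.7 kcal/mol, with eight of ten between -4.9 kcal/mol and -2.0 kcal/mol; this step, one of those counted, lies inside that span. With a further step of this class in hand, the class's rule gives that step's reaction energy at ωB97M-V/def2-TZVP as the one at B3LYP-D3(BJ)/def2-SVP less 3.7 kcal/mol, give or take 1.7 kcal/mol, as far as that span reaches from the median; the margin tells how well the one level can stand in for the other in this class, not how accurate either is. Worked on this step, -38.8 kcal/mol less 3.7 kcal/mol makes -42.5 kcal/mol; the calculation at ωB97M-V/def2-TZVP has -42.0 kcal/mol, a gap of 0.5 kcal/mol, inside the margin.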